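At the reactant end of the path, before any bond has started to change, the whole step can be set down as drawn: `CC(=O)O[C:4]1=[CH:3][C:7](=[O:1])[C:8](=[O:5])[O:6]1>>CC(=O)O[C:4]([CH:3]=[C:7]=[O:1])=[O:6].[C-:8]#[O+:5]`. As drawn, from left to right, this step is a loss of carbon monoxide from a furan-2,3-dione to an alpha-oxoketene.

The discussion can open with the reactant, `CC(=O)O[C:4]1=[CH:3][C:7](=[O:1])[C:8](=[O:5])[O:6]1`, and with what its drawing shows. It holds one ring of five atoms: C4, C3, C7, C8 and O6, with O6 closing the ring between C8 and C4. Outside the ring, C4 carries an acetoxy group, joined through that group's ester oxygen. C4 is also double-bonded to C3, and C3 bears one hydrogen. C7 and C8 are neighbouring carbonyl carbons: C7 carries O1 and C8 carries O5. The ring oxygen O6 therefore stands next to the carbonyl carbon C8 on one side and next to the acetoxy-bearing carbon C4 on the other.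

The products are drawn as two separate molecules. The larger one, `CC(=O)O[C:4](=[O:6])[CH:3]=[C:7]=[O:1]`, is an open chain. The acetoxy group stays on C4, and C4 now carries O6 as a carbonyl oxygen. C4 is joined to C3, C3 still bears its hydrogen, and C7 still carries O1 at the end of the chain. The other product, `[C-:8]#[O+:5]`, is carbon monoxide, built from C8 and O5.

Read from these structures, the account of the step is short and exact. No bond forms between atoms that were apart in the reactant. Two bonds break, O6-C8 and C8-C7, and both of them end at C8. Their loss opens the ring and sets C8 free with O5 attached. The remaining changes lie along the bonds that survive. O6-C4 rises to a double bond, C7-C3 rises to a double bond, and C3-C4 drops to a single bond. C8-O5 rises from the double bond of the reactant to the triple bond drawn in carbon monoxide. As for what stands at the reacting atoms, C8 bears O5 and the two ring bonds, C7 bears O1, C3 bears its hydrogen, and C4 bears the acetoxy group.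

At B3LYP-D3(BJ)/def2-SVP in the gas phase: electronic energies, counted from the minimum at the reactant end of the path; a bond's progress is the share made of its change in Wiberg bond order between the path's two ends. The barrier comes to 19.1 kcal/mol, the reaction energy to +7.6 kcal/mol. The saddle point in numbers: O6-C8 2.11 Å (bond order 0.22) and C8-C7 1.95 Å (bond order 0.45). 62%: so far, on the mean, the two breaking bonds have come at the saddle point; over 158 steps of the class, computed alike, the median is 69%, and the middle eight tenths run from 65% to 74%: this step lies under the lower end of that span. Up to a reaction energy of +18.8 kcal/mol, their median, these steps make up the less uphill half, with saddle points at a median of 67%; the other half at 72%: in this class the bonds have come less far at the saddle points of the less uphill steps; this step is of the less uphill half. From class to class: of the 87 classes computed alike, the third whose median reaction energies are the most downhill (-107.9 kcal/mol to -31.5 kcal/mol) has its classes' saddle points at a median of 27%, the middle third 39%, the third at the uphill end (-9.5 kcal/mol to +39.7 kcal/mol) 51%; this step's class, at +18.8 kcal/mol, is of the last third; for related steps textbooks know this direction, the more downhill the earlier the saddle point, as the Hammond postulate. Over the steps of this step's class the bond in O6-C8's place is the further along at the saddle point in 78 of every 100, the one in C8-C7's place in 0; in 22 the two are level or no call can be made; in this step O6-C8 is the further along. On a next step of this step's class allow for 5 points to either side of the class's median: eight of ten or more of its steps lie within that; less far the less uphill that next step is.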